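A: Take what the forecaster was shown: `[CH2:7]([CH:6]=[CH2:4])[O:5]/[C:2](=[CH:9]/[C@H]1Oc2c(C=C1c1ccc(O)cc1)ccc(O)c2)c1ccc(cc1)C>>c1(O)ccc(cc1)C1[C@H](Oc2c(C=1)ccc(O)c2)[C@@H:9]([CH2:4][CH:6]=[CH2:7])[C:2](c1ccc(cc1)C)=[O:5]`. The forecaster thought at once of one cyclic shift with no charged intermediate.

B: Give it a name, and say what the drawing alone tells us.

A: The drawing shows the Claisen rearrangement of an allyl enol ether. C7-O5 breaks and C4-C9 forms. C2 carries the tolyl ring, and in the product O5 is the ketone oxygen on C2. C9 carries a ring carbon bonded to the ring oxygen.

B: How did the forecaster reason toward a barrier?

A: The forecaster reasoned from the unsubstituted parent. It expected the tolyl ring on C2 to stabilise the developing carbonyl carbon, and it thought this would bring the barrier down. It assumed that the methyl on that ring would add little. The forecaster judged that the group on C9 would hinder the approach of C4 to some extent. It also thought that this group would give some electronic help, and it concluded that cost and help should roughly offset each other. The forecaster argued that twisting would partly lose the conjugation of the tolyl ring in the reactant. The reactant should then gain little stabilisation from that ring.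

B: And the two lengths at the transition state?

A: The forecaster expected C7-O5 to be further gone than C4-C9 was made. It reasoned that the aryl group should stretch C7-O5 slightly beyond the parent's value. It expected C4-C9 to be long, and it thought the group on C9 would keep that bond from shortening.

B: Now the calculation. What stands behind its numbers?

A: The origin of coordinates and energies is a neural network potential, OrbMol v2. The zero is the path's first minimum, in gas-phase electronic energy, except where stated.

B: How high is the step?

A: The computation returns a 28.8 kcal/mol barrier. The blind forecast of 26.0 kcal/mol for the barrier turned out 2.8 kcal/mol too low. The path began from one initial conformer.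

B: What separates reactant and product?

A: This step has a reaction energy of -21.6 kcal/mol, from the first minimum to the last.

B: Then look inside the saddle point. What do the bonds of the central chain show?

A: First a definition: the Wiberg bond orders were taken from GFN2-xTB. The oxygen side of the chain has a bond order of 1.42 for C2-C9 at the saddle point and a bond order of 1.36 for O5-C2. The allyl side has a bond order of 1.38 for C6-C7 and a bond order of 1.54 for C4-C6.

B: What about the bond that breaks?

A: The calculation assigns it a bond order of 0.46 for C7-O5. Its geometry shows C7-O5 at 1.43 Å at the path's start and C7-O5 at 1.88 Å at the transition state. The guess of 2.02 Å for C7-O5 came out 0.14 Å too long.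

B: And the bond that forms?

A: The computed structures have a bond order of 0.34 for C4-C9, then C4-C9 at 1.54 Å at the product end and C4-C9 at 2.21 Å at the saddle point. The guess of 2.35 Å for C4-C9 lay 0.14 Å too long. The potential was fitted to ωB97M-V in def2-TZVPD. A correction fitted to DFT on similar steps lowered the energy of the saddle point by three tenths of a kcal/mol.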